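Let us start with what stands on the board. The diene `[CH2:9]=[CH:6]/[CH:4]=[CH:7]/[N+](=O)[O-]` is a chain of four carbons, C7, C4, C6 and C9. C7 bears the nitro group, and C9 is a plain methylene end. The other molecule, `C[N:3]=[O:2]`, is a nitroso compound with a methyl group on N3, and O2 is doubly bonded to that nitrogen. In the product `C[N:3]1[CH2:9][CH:6]=[CH:4][C@@H:7]([N+](=O)[O-])[O:2]1` we find a six-membered ring that holds N3 and O2 side by side. The two new bonds are C9-N3 and C7-O2. C6-C4 rises to a double bond, while C9-C6, C4-C7 and N3-O2 each drop to a single bond. At the saddle point the reacting atoms form a ring of six atoms, in the endo shape.

How high is the climb, judged from the drawing alone? The forecaster reasoned that a nitroso group has a low-lying empty orbital and should react readily with a diene. It reasoned further that the nitro group would pull the occupied orbital of the diene down, so the climb was expected to exceed that of a plain diene. For the reaction energy, the forecaster argued that two pi bonds are traded for two sigma bonds, so energy should be released. It thought that the lost conjugation of the nitro group and the weak nitrogen-oxygen single bond of the ring would temper that release.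

Now we need a convention: unless something else is named, an energy here is an electronic energy at ωB97M-V/def2-TZVP on geometries from B3LYP-D3(BJ)/def2-SVP in the gas phase, and a barrier is counted from the separated molecules. For our saddle point the calculation gives a 12.1 kcal/mol barrier in electronic energy above the separated molecules at ωB97M-V/def2-TZVP//B3LYP-D3(BJ)/def2-SVP in the gas phase. On the climb, the blind forecast of 14.0 kcal/mol for the barrier in electronic energy above the separated molecules at ωB97M-V/def2-TZVP//B3LYP-D3(BJ)/def2-SVP in the gas phase lies 1.9 kcal/mol over the calculated value and counts as a hit. Across the whole step we get a -37.4 kcal/mol reaction energy in electronic energy between the separate, relaxed molecules of the two sides at ωB97M-V/def2-TZVP//B3LYP-D3(BJ)/def2-SVP in the gas phase. The blind forecast of -24.0 kcal/mol for the reaction energy in electronic energy between the separate, relaxed molecules of the two sides at ωB97M-V/def2-TZVP//B3LYP-D3(BJ)/def2-SVP in the gas phase lies 13.4 kcal/mol over the calculated value.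

The same saddle point carries other numbers too. We keep the geometries and change the level: on the geometries optimised at B3LYP-D3(BJ)/def2-SVP, the saddle point's and those of the minima on both sides, the barrier in electronic energy above the separated molecules in the gas phase comes to 2.8 kcal/mol at B3LYP-D3(BJ)/def2-SVP, 2.2 kcal/mol at PBE0-D3(BJ)/def2-SVP, 5.7 kcal/mol at PBE0-D3(BJ)/def2-TZVP, 7.8 kcal/mol at ωB97X-D/def2-SVP and 12.1 kcal/mol at ωB97M-V/def2-TZVP. Against the level of the geometries, going from B3LYP-D3(BJ)/def2-SVP to PBE0-D3(BJ)/def2-SVP//B3LYP-D3(BJ)/def2-SVP, in electronic energy in the gas phase, moves the barrier, counted from the separated molecules, by 0.6 kcal/mol, which counts as about the same. With the other basis set, going from B3LYP-D3(BJ)/def2-SVP to PBE0-D3(BJ)/def2-TZVP//B3LYP-D3(BJ)/def2-SVP, in electronic energy in the gas phase, raises the barrier, counted from the separated molecules, by 2.9 kcal/mol. Then, going from B3LYP-D3(BJ)/def2-SVP to ωB97X-D/def2-SVP//B3LYP-D3(BJ)/def2-SVP, in electronic energy in the gas phase, raises the barrier, counted from the separated molecules, by 5.0 kcal/mol.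

What remains is the medium. For acetonitrile, going from the gas phase to a conductor-like polarizable continuum model of acetonitrile at B3LYP-D3(BJ)/def2-SVP, in electronic energy, moves the barrier, counted from the separated molecules, by 0.5 kcal/mol, which counts as about the same, and going from the gas phase to the SMD (solvation model based on density) continuum model of acetonitrile at B3LYP-D3(BJ)/def2-SVP, in electronic energy, moves the barrier, counted from the separated molecules, by 0.3 kcal/mol, which counts as about the same. For toluene, going from the gas phase to a conductor-like polarizable continuum model of toluene at B3LYP-D3(BJ)/def2-SVP, in electronic energy, moves the barrier, counted from the separated molecules, by 0.4 kcal/mol, which counts as about the same, and going from the gas phase to the SMD (solvation model based on density) continuum model of toluene at B3LYP-D3(BJ)/def2-SVP, in electronic energy, moves the barrier, counted from the separated molecules, by 0.1 kcal/mol, which counts as about the same.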